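In the step `[CH3:7][OH:3].C/[CH:1]=[N:6]/C>>[CH2:7]=[O:3].C[CH2:1][NH:6]C`, at what point of its path does the saddle point lie, and where does that place stand among the steps of its class?

The answer starts with what sits on the reacting atoms as drawn. The alcohol is methanol, `[CH3:7][OH:3]`. Its carbon C7 bears the oxygen O3 and three hydrogens: the named H7 and two that stay on C7 throughout. Apart from O3, then, C7 bears hydrogen alone. The oxygen O3 bears C7 and H3 and nothing else, so the hydroxyl group supplies the second hydrogen that moves. The imine is `C/[CH:1]=[N:6]/C`. Its carbon C1 bears a methyl group and one hydrogen, and a double bond joins it to N6. Its nitrogen N6 bears a methyl group and no hydrogen. Each end of the carbon-nitrogen double bond therefore carries one methyl group. On the right-hand side stand formaldehyde, `[CH2:7]=[O:3]`, in which C7 keeps its two remaining hydrogens, and the amine `C[CH2:1][NH:6]C`. In the amine, C1 bears its methyl group, its original hydrogen and the former H7, while N6 bears its methyl group, C1 and the former H3. All four species are neutral as drawn.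

The step drawn here, read from left to right, is an uncatalysed transfer of two hydrogens from an alcohol to an imine.

The account of the step comes straight from these structures. Two bonds form: H7-C1 and H3-N6. Two bonds break: H7-C7 and O3-H3. The hydrogen H7 thus passes from carbon to carbon, from C7 to C1, and the hydrogen H3 passes from oxygen to nitrogen, from O3 to N6. In the same step, C7-O3 rises to a double bond and C1-N6 drops to a single bond. The alcohol's carbon and oxygen are therefore the pair that hands over both hydrogens, and the imine's carbon and nitrogen are the pair that takes them up, each atom of the second pair receiving one. The bonds to the two methyl groups of the imine stand outside the list of bonds that change, and so do the bonds from C7 to its two remaining hydrogens.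

How far a bond has come means the share that it has made of its change in Wiberg bond order between the path's two ends; energies are electronic, at B3LYP-D3(BJ)/def2-SVP, in the gas phase, counted from the complex of the two partners. 33.4 kcal/mol up to the saddle point, +8.0 kcal/mol from end to end of the path. At the saddle point H7-C1 measures 1.53 Å (bond order 0.32), H3-N6 measures 1.13 Å (bond order 0.63), H7-C7 measures 1.28 Å (bond order 0.60) and O3-H3 measures 1.40 Å (bond order 0.26). On the mean the four forming and breaking bonds have come 51% of their way at the saddle point; the 38 steps of its class computed alike show a median of 52%, eight of ten between 49% and 56%: this step lies inside that span. Of these steps the half with a reaction energy of +2.2 kcal/mol or under has its saddle points at a median of 50%, the other half at 53%: in this class the bonds have come less far at the saddle points of the less uphill steps; this step is of the more uphill half. Beside two other classes computed alike, from the most downhill on, each with its median reaction energy and the median of how far the bonds have come at its saddle points: a 1,3-dipolar cycloaddition of an azomethine ylide to an alkyne, 123 steps: -67.2 kcal/mol, 21%; a 1,3-shift of boron from carbon to oxygen in an alpha-boryl ketone, 32 steps: -14.0 kcal/mol, 52%; this step's class, 38 steps: +2.2 kcal/mol, 52%. A next step of this step's class has 4 points to allow for around the class's median: eight of ten or more of its steps keep within that; less far the less uphill that next step is.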